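The bonds to be made and broken in `CC(C)C[C:10]([C:2](C)=[O:5])=[C:4]=[O:1].CO[C:9]#[CH:6]>>CO[c:9]1[o:5][c:2](C)[c:10](CC(C)C)[c:4](=[O:1])[cH:6]1` are these: O5-C9 and C4-C6 form, and no bond breaks. As drawn, from left to right, this step is a [4+2] cycloaddition of an alpha-oxoketene with an alkyne to a 4H-pyran-4-one. One reactant, `C[C:2](=[O:5])[C:10](=[C:4]=[O:1])CC(C)C`, holds a cumulated chain of three atoms, C10, C4 and O1, joined by two double bonds. C4 bears nothing beyond its neighbours C10 and O1. C10 bears an isobutyl group and an acetyl group; the carbonyl carbon of that acetyl group is C2, which carries a methyl group and is double-bonded to O5. The atoms O5, C2, C10 and C4 make up an open chain of four, with O5 and C4 at its ends. The other reactant, `[CH:6]#[C:9]OC`, is a terminal alkyne, methoxyacetylene: C9 bears the methoxy group through its oxygen, C6 bears one hydrogen, and a triple bond joins the two carbons. The new bonds join the ends of that chain to the two alkyne carbons: O5 to C9 and C4 to C6. Within the chain, O5-C2 drops to a single bond, C2-C10 rises to a double bond, and C10-C4 drops to a single bond. C9-C6 drops from a triple to a double bond. The product, `CO[c:9]1[cH:6][c:4](=[O:1])[c:10](CC(C)C)[c:2](C)[o:5]1`, holds a new six-membered ring of O5, C2, C10, C4, C6 and C9. In it C9 bears the methoxy group, C6 keeps its hydrogen, C4 is a ring carbonyl carbon with O1 as its oxygen, C10 keeps the isobutyl group, and C2 keeps the methyl group. Barriers from the separated molecules, in electronic energy, in the gas phase, on geometries optimised at B3LYP-D3(BJ)/def2-SVP. From B3LYP-D3(BJ)/def2-SVP to ωB97M-V/def2-TZVP this step's barrier goes from 7.2 kcal/mol to 12.9 kcal/mol: by +5.7 kcal/mol. The class's own record, 47 steps computed alike: a median move of +7.3 kcal/mol, eight of ten from +6.1 kcal/mol to +8.3 kcal/mol: this step lies under the lower end of that span. A next step of this class computed alike: its barrier at B3LYP-D3(BJ)/def2-SVP plus the class's median, give or take 1.2 kcal/mol, is what to expect at ωB97M-V/def2-TZVP: it held in eight of ten or more of these steps. Held against this step: the sum, 14.5 kcal/mol, lies 1.6 kcal/mol from the barrier at ωB97M-V/def2-TZVP, 12.9 kcal/mol: outside the allowance.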